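In `N[C:9](=O)[C:4](=O)[NH:8]O` two carbonyl carbons stand side by side. C9 carries a primary amino group and its own oxygen. C4 carries its own oxygen and is bonded to N8, which bears a hydroxyl group and the hydrogen H8. The products are `N[CH:9]=O` and `O=[C:4]=[N:8]O`. A reading of the drawn structures gives the changes. The bond C4-C9 breaks. The bond N8-H8 breaks. The bond C9-H8 forms. The bond N8-C4 rises to a double bond, so that C4 ends up doubly bonded on both sides. H8 thus leaves N8 and arrives at C9, two atoms away along the chain, while the carbon-carbon link between the two carbonyl groups is given up. At the saddle point the reacting atoms H8, N8, C4 and C9 form a ring of four atoms.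

How high is this passage? Where do the two fragments lie in energy relative to the starting amide? And how do the numbers differ from one level to another when the structures are kept as they were optimised? A convention is needed before any energy is quoted: unless something else is named, an energy here is an electronic energy at B3LYP-D3(BJ)/def2-SVP in the gas phase, and a barrier is counted from the minimum at the reactant end of the path.

For the step as optimised, the calculation finds a barrier of 86.9 kcal/mol in electronic energy above the minimum at the reactant end of the path at B3LYP-D3(BJ)/def2-SVP in the gas phase. The fragmentation itself comes with a reaction energy of 29.9 kcal/mol in electronic energy between the minima at the two ends of the path at B3LYP-D3(BJ)/def2-SVP in the gas phase.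

The saddle point and the minima on both sides are then left untouched, and each of them is evaluated anew with the other methods. These are taken in the order that their names suggest.

The next evaluation yields a barrier of 86.6 kcal/mol in electronic energy above the minimum at the reactant end of the path at B3LYP/def2-SVP//B3LYP-D3(BJ)/def2-SVP in the gas phase. Set against the starting value, in electronic energy in the gas phase, the change from B3LYP-D3(BJ)/def2-SVP to B3LYP/def2-SVP//B3LYP-D3(BJ)/def2-SVP moves the barrier, counted from the minimum at the reactant end of the path, by 0.3 kcal/mol, which counts as about the same. The corresponding energy balance is a reaction energy of 28.6 kcal/mol in electronic energy between the minima at the two ends of the path at B3LYP/def2-SVP//B3LYP-D3(BJ)/def2-SVP in the gas phase.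

Next in the sequence comes a barrier of 91.3 kcal/mol in electronic energy above the minimum at the reactant end of the path at M06-2X/def2-TZVP//B3LYP-D3(BJ)/def2-SVP in the gas phase. As for the difference, in electronic energy in the gas phase, the change from B3LYP-D3(BJ)/def2-SVP to M06-2X/def2-TZVP//B3LYP-D3(BJ)/def2-SVP raises the barrier, counted from the minimum at the reactant end of the path, by 4.4 kcal/mol. The two fragments are placed by a reaction energy of 31.2 kcal/mol in electronic energy between the minima at the two ends of the path at M06-2X/def2-TZVP//B3LYP-D3(BJ)/def2-SVP in the gas phase.

The final entry of the series has a barrier of 90.0 kcal/mol in electronic energy above the minimum at the reactant end of the path at ωB97M-V/def2-TZVP//B3LYP-D3(BJ)/def2-SVP in the gas phase. Here the balance of the step is a reaction energy of 31.4 kcal/mol in electronic energy between the minima at the two ends of the path at ωB97M-V/def2-TZVP//B3LYP-D3(BJ)/def2-SVP in the gas phase. As for the difference in this case, in electronic energy in the gas phase, the change from B3LYP-D3(BJ)/def2-SVP to ωB97M-V/def2-TZVP//B3LYP-D3(BJ)/def2-SVP raises the barrier, counted from the minimum at the reactant end of the path, by 3.1 kcal/mol.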